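The ring of atoms in which the bonds change, five of them at the saddle point, is assembled from the two molecules of this reaction: `[N-:7]=[N+:8]=[O:5].C[Si](C)(C)CC[C:4]#[CH:2]>>C[Si](C)(C)CC[c:4]1[o:5][n:8][n:7][cH:2]1`. As drawn, from left to right, this step is a 1,3-dipolar cycloaddition of nitrous oxide to an alkyne.

Nitrous oxide, `[N-:7]=[N+:8]=[O:5]`, is drawn as an open chain of three atoms, N7, N8 and O5, with a double bond on each side of N8. N8 carries a formal positive charge and the end atom N7 a formal negative charge, while O5 at the opposite end is formally neutral. The alkyne, `[CH:2]#[C:4]CC[Si](C)(C)C`, is terminal: its triple bond joins C2 and C4. C2 bears one hydrogen. C4 bears a carbon chain of two methylene groups that ends at a silicon atom with three methyl groups. Two bonds form, each from one end of the three-atom chain to one end of the triple bond: O5-C4 and N7-C2. O5-N8 drops to a single bond, and C4-C2 drops to a double bond. The product, `C[Si](C)(C)CC[c:4]1[cH:2][n:7][n:8][o:5]1`, has a new five-membered ring of one oxygen, two nitrogens and two carbons, in which C4 now bears O5 and the silicon-bearing chain, C2 bears N7 and its hydrogen, and the formal charges are gone.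

Measured from the separated molecules, the two barriers share one level, B3LYP-D3(BJ)/def2-SVP, which also gave geometries and harmonic frequencies; each gas counts as ideal, 1 atm, 298.15 K; in this class two molecules meet at the saddle point. The Gibbs free energy of activation is the electronic barrier plus the changes in zero-point energy and thermal enthalpy, plus the entropy term, which is minus the temperature times the change in entropy. This step's barrier goes from 22.0 kcal/mol in electronic energy to 32.8 kcal/mol in free energy: by +10.8 kcal/mol. By itself the entropy term is +10.8 kcal/mol: two molecules that moved freely are one unit at the saddle point, and that motion is now vibration. The corrections of 119 counted steps of the class have a median of +11.0 kcal/mol; four fifths lie from +10.5 kcal/mol to +12.3 kcal/mol; the step told here lies inside that range. An estimate for a further step of the class: its electronic barrier and 11.0 kcal/mol on top, give or take 1.3 kcal/mol; at least four counted steps in five bear that out. Here: 33.0 kcal/mol by the sum, 32.8 kcal/mol by the calculation: 0.2 kcal/mol apart, inside the margin.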